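`C[N+:1](=[CH2:2])[N-:8]C(=O)C(F)(F)F.FC(F)(F)[C:7]#[CH:4]>>C[N:1]1[CH2:2][C:7](C(F)(F)F)=[CH:4][N:8]1C(=O)C(F)(F)F`

`C[N+:1](=[CH2:2])[N-:8]C(=O)C(F)(F)F.OC[C:7]#[CH:4]>>C[N:1]1[CH2:2][C:7](CO)=[CH:4][N:8]1C(=O)C(F)(F)F`

Each of the two reactions drawn here, read from left to right, is a 1,3-dipolar cycloaddition of an azomethine imine to an alkyne.

The single change between the two structures lies on C7, the internal carbon of the alkyne: the trifluoromethyl member carries a trifluoromethyl group there, and the hydroxymethyl member carries a hydroxymethyl group, attached through its methylene carbon. C7 is itself a reacting atom, so the changed group stands directly on an atom that receives a new bond. The other alkyne carbon, C4, is the terminal one and bears a hydrogen. The azomethine imine is the same molecule in both members. Its positively charged N1 bears a methyl group and is double-bonded to the methylene end, C2. N1 is also bonded to the negatively charged N8, which carries a trifluoroacetyl group. In both members two bonds form: C2-C7 joins the methylene end to the internal alkyne carbon, and N8-C4 joins the acylated nitrogen to the terminal alkyne carbon. C2-N1 drops to a single bond, and C7-C4 drops to a double bond. Each product is a neutral ring of five atoms, running N1, C2, C7, C4, N8 and closed by the nitrogen-nitrogen bond. N1 keeps its methyl group, N8 keeps its trifluoroacetyl group, and the ring double bond lies between C7 and C4. The two products differ in the group on C7.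

For either member a barrier is the height above the separated molecules; gaps of 1.0 kcal/mol or less are left uncalled; every barrier below is an electronic energy in the gas phase; each structure is the one optimised at B3LYP-D3(BJ)/def2-SVP, whatever the level of its energy.

For the trifluoromethyl member the barrier at M06-2X/def2-TZVP is 8.4 kcal/mol, for the hydroxymethyl member it is 11.7 kcal/mol, a gap of 3.3 kcal/mol with the trifluoromethyl member as the lower.

At ωB97M-V/def2-TZVP, the trifluoromethyl member has a barrier of 7.7 kcal/mol and the hydroxymethyl member one of 11.0 kcal/mol; the trifluoromethyl member's is the lower by 3.3 kcal/mol.

The trifluoromethyl member's barrier moves by -0.7 kcal/mol from M06-2X/def2-TZVP to ωB97M-V/def2-TZVP, the hydroxymethyl member's by -0.7 kcal/mol; the gap, the hydroxymethyl member's barrier less the trifluoromethyl member's, stays at +3.3 kcal/mol: unchanged to the tenth.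

Over 158 counted pairs, made of 167 reactions of this class, by size, the median move is 1.0 kcal/mol for a barrier and 0.2 kcal/mol for a gap, and eight gaps of ten move by 0.3 kcal/mol or less; among the 119 pairs with a called gap at M06-2X/def2-TZVP the order is the same at ωB97M-V/def2-TZVP for 119, the other way round for none and too close to call for none; the count takes in this pair too.

Should a further pair of this class come up, the gap at ωB97M-V/def2-TZVP is usually found within 0.3 kcal/mol of the gap at M06-2X/def2-TZVP; against a gap's 0.2 kcal/mol, a barrier's own median move is 1.0 kcal/mol: twice as much or more; the 0.3 kcal/mol comes from the spread of the gaps' moves and says nothing of the error of either level.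

With 0.0 kcal/mol, the move of this pair's gap lies within the allowance of 0.3 kcal/mol; the trifluoromethyl member has the lower barrier at M06-2X/def2-TZVP and at ωB97M-V/def2-TZVP alike: the order holds.

How often such an estimate holds was counted on some computed cases of the class; for further cases it may hold less often.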